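`C/[N+:4]([O-:3])=[CH:6]/c1ccc(Cl)cc1.FC[C:8]#[CH:1]`

Student: When this nitrone meets this alkyne, where does the transition state lie, and do the new bonds change together?

Tutor: Start with the ring of five reacting atoms: O3, N4 and C6 on one partner, C8 and C1 on the other, as in `C/[N+:4]([O-:3])=[CH:6]/c1ccc(Cl)cc1.FC[C:8]#[CH:1]>>C[N:4]1[O:3][CH:1]=[C:8](CF)[C@@H:6]1c1ccc(Cl)cc1`. As drawn, from left to right, this step is a 1,3-dipolar cycloaddition of a nitrone to an alkyne.

Take the left-hand side slowly. On the nitrone, N4 carries a methyl group and a formal positive charge, O3 carries the formal negative charge, and a double bond joins N4 to C6. C6 bears a hydrogen and the chlorophenyl ring. On the alkyne, a triple bond joins C1, the terminal carbon with its hydrogen, to C8, which bears the fluoromethyl group.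

Now the right-hand side. Two bonds form, C6-C8 and O3-C1, so a ring closes. C6-N4 drops to a single bond, and C8-C1 drops to a double bond. The formal charges are gone from the drawing, and C6 has become a stereocentre. The methyl group stays on N4, the fluoromethyl group stays on C8, and the chlorophenyl ring stays on C6.

To follow these atoms along the path, we need two conventions. The bond orders are of Wiberg's kind, in the IAO basis. What follows is electronic energy at B3LYP-D3(BJ)/def2-SVP in the gas phase, with each barrier counted from the complex of the two partners, wherever nothing else is named.

Take C6 and C8, and O3 and C1: at 2% of the stretch of the path in which the bonds change, the electronic energy at B3LYP-D3(BJ)/def2-SVP in the gas phase is 7.0 kcal/mol above the complex of the two partners, with C6-C8 at 2.69 Å (bond order 0.05), O3-C1 at 2.42 Å (0.08).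

Do C6-C8 and O3-C1 change one after the other, or side by side? Along the path O3-C1 and C6-C8 change together.

Where does the transition state lie? The transition state lies at 42% of the stretch of the path in which the bonds change.

How high is that saddle point? The calculation finds a barrier that comes to 16.5 kcal/mol in electronic energy above the complex of the two partners at B3LYP-D3(BJ)/def2-SVP in the gas phase. Beside it stands a barrier that comes to 18.8 kcal/mol in electronic energy above the complex of the two partners at ωB97M-V/def2-TZVP//B3LYP-D3(BJ)/def2-SVP in the gas phase.

How far have O3-C1 and C6-C8 come by then? At the transition state the two forming bonds stand, on average, at 32% of their change in bond order; under 40% counts as early and over 60% as late, so it is early; the per cent of the stretch measures something else, the place on the way.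

Now look once more at the atom pairs C6 and C8, and O3 and C1: at 42% of the stretch of the path in which the bonds change, the electronic energy at B3LYP-D3(BJ)/def2-SVP in the gas phase is 16.5 kcal/mol above the complex of the two partners, with C6-C8 at 2.23 Å (bond order 0.30), O3-C1 at 2.00 Å (0.38).

From the point at 42% of that stretch the energy has 55.0 kcal/mol yet to fall to the minimum at the product end of the path. The calculation arrives at a reaction energy of -38.5 kcal/mol in electronic energy between the minima at the two ends of the path at B3LYP-D3(BJ)/def2-SVP in the gas phase.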